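Start with the drawing, read from the left: `CCC/[C:1](=[N:4]\C)[C:3](C)=[N+:9]=[N-:7]>>CCC[c:1]1[n:4](C)[n:7][n:9][c:3]1C`. C1 carries a propyl group and a double bond to N4, and N4 carries a methyl group. C3 stands next to C1 and carries a second methyl group and the diazo unit, with N9 on C3 and N7 at the outer end. The atoms N4, C1, C3, N9 and N7 make an open chain in the reactant, so joining its two ends gives a ring. The new bond is N4-N7. The product has a five-membered ring of two carbons and three nitrogens. As drawn, from left to right, this step is a ring closure of an alpha-diazoimine to a 1,2,3-triazole.

How high is the climb from the open chain to the ring? How much does that figure move when the kind of energy changes, and how much when the level of theory or the medium changes?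

Barriers are counted from the reactant at its lowest located minimum; unless something else is named they are given in electronic energy, in the gas phase, at ωB97M-V/def2-TZVP//B3LYP-D3(BJ)/def2-SVP. The calculation gives an 8.3 kcal/mol barrier in electronic energy above the reactant at its lowest located minimum at ωB97M-V/def2-TZVP//B3LYP-D3(BJ)/def2-SVP in the gas phase.

Zero-point energy is the first correction, and it leaves an 8.1 kcal/mol barrier in electronic energy with zero-point energy above the reactant at its lowest located minimum at ωB97M-V/def2-TZVP//B3LYP-D3(BJ)/def2-SVP in the gas phase. Enthalpy comes next, with a 7.5 kcal/mol barrier in enthalpy above the reactant at its lowest located minimum at ωB97M-V/def2-TZVP//B3LYP-D3(BJ)/def2-SVP in the gas phase. Free energy then brings an 8.9 kcal/mol barrier in free energy (harmonic, 1 atm) above the reactant at its lowest located minimum at ωB97M-V/def2-TZVP//B3LYP-D3(BJ)/def2-SVP in the gas phase. A second treatment of the low modes gives an 8.7 kcal/mol barrier in free energy (low modes after Grimme, 1 atm) above the reactant at its lowest located minimum at ωB97M-V/def2-TZVP//B3LYP-D3(BJ)/def2-SVP in the gas phase.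

The standard state of a free energy for dissolved species is the fixed reference concentration at which each species is counted, in place of a fixed gas pressure. Counted that way, the free energy comes to an 8.9 kcal/mol barrier in free energy (harmonic, 1 M) above the reactant at its lowest located minimum at ωB97M-V/def2-TZVP//B3LYP-D3(BJ)/def2-SVP in the gas phase. With the second treatment of the low modes, the calculation arrives at an 8.7 kcal/mol barrier in free energy (low modes after Grimme, 1 M) above the reactant at its lowest located minimum at ωB97M-V/def2-TZVP//B3LYP-D3(BJ)/def2-SVP in the gas phase.

Now keep the same geometries and change the level of theory. With the saddle point and the minima on both sides kept as optimised at B3LYP-D3(BJ)/def2-SVP, the barrier in electronic energy above the reactant at its lowest located minimum in the gas phase comes to 7.9 kcal/mol at B3LYP-D3(BJ)/def2-SVP, 10.7 kcal/mol at M06-2X/def2-TZVP, 8.1 kcal/mol at PBE0-D3(BJ)/def2-SVP, 8.1 kcal/mol at ωB97X-D/6-311+G(d,p) and 8.3 kcal/mol at ωB97M-V/def2-TZVP. Each one can also be held against the level that made the geometries. Taking them in turn, set against B3LYP-D3(BJ)/def2-SVP, M06-2X/def2-TZVP//B3LYP-D3(BJ)/def2-SVP raises the barrier, counted from the reactant at its lowest located minimum, by 2.8 kcal/mol, both in electronic energy in the gas phase. Next, set against B3LYP-D3(BJ)/def2-SVP, PBE0-D3(BJ)/def2-SVP//B3LYP-D3(BJ)/def2-SVP moves the barrier, counted from the reactant at its lowest located minimum, by 0.1 kcal/mol, which counts as about the same, both in electronic energy in the gas phase. The last comparison is this: set against B3LYP-D3(BJ)/def2-SVP, ωB97X-D/6-311+G(d,p)//B3LYP-D3(BJ)/def2-SVP moves the barrier, counted from the reactant at its lowest located minimum, by 0.2 kcal/mol, which counts as about the same, both in electronic energy in the gas phase.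

Two solvents remain, each in two models. For the first solvent, going from the gas phase to a conductor-like polarizable continuum model of acetonitrile at B3LYP-D3(BJ)/def2-SVP, in electronic energy, moves the barrier, counted from the reactant at its lowest located minimum, by 0.3 kcal/mol, which counts as about the same, and going from the gas phase to the SMD (solvation model based on density) continuum model of acetonitrile at B3LYP-D3(BJ)/def2-SVP, in electronic energy, moves the barrier, counted from the reactant at its lowest located minimum, by 0.3 kcal/mol, which counts as about the same. For the second, going from the gas phase to a conductor-like polarizable continuum model of toluene at B3LYP-D3(BJ)/def2-SVP, in electronic energy, moves the barrier, counted from the reactant at its lowest located minimum, by 0.1 kcal/mol, which counts as about the same, and going from the gas phase to the SMD (solvation model based on density) continuum model of toluene at B3LYP-D3(BJ)/def2-SVP, in electronic energy, moves the barrier, counted from the reactant at its lowest located minimum, by 0.0 kcal/mol, which counts as about the same.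

Where does the step lead? The ring closure comes with a -29.4 kcal/mol reaction energy in electronic energy between the minima at the two ends of the path at B3LYP-D3(BJ)/def2-SVP in the gas phase. The same closure comes with a -33.0 kcal/mol reaction energy in electronic energy between the minima at the two ends of the path at ωB97M-V/def2-TZVP//B3LYP-D3(BJ)/def2-SVP in the gas phase.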